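Notes to self. Start at the reactant end of the path, with the structures alone. The step as drawn: `[CH:1]#[N+:5][CH2-:4].C[CH:6]=[O:8]>>C[C@H:6]1[CH:1]=[N:5][CH2:4][O:8]1`. The step drawn here, read from left to right, is a 1,3-dipolar cycloaddition of a nitrile ylide to a carbonyl group.

Take the left side atom by atom. In `[CH:1]#[N+:5][CH2-:4]`, C1 carries one hydrogen and is triple-bonded to N5. N5 has the formal positive charge and stands in the middle of the chain. C4 is a methylene end with the formal negative charge. That makes a chain of three heavy atoms, C1, N5, C4, with C1 and C4 at its two ends. In `C[CH:6]=[O:8]`, C6 carries a methyl group and one hydrogen and is double-bonded to O8.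

Now the right side. The product `C[C@H]1C=NCO1` is a five-membered ring with one methyl group on it. Going round with labels, `C[C@H:6]1[CH:1]=[N:5][CH2:4][O:8]1` runs C6, C1, N5, C4, O8 and back to C6. C1 is now double-bonded to N5, C4 is a methylene group between N5 and O8, and O8 is bonded to two carbons, C6 and C4. C6 keeps its methyl group and its hydrogen, and is a stereocentre as drawn. Neither formal charge remains.

Comparing the two sides, two bonds form: C1-C6 and C4-O8. C6-O8 drops to a single bond. So the ends of the chain pair up with the carbonyl group in one particular way: C1 goes to the carbon, C4 goes to the oxygen. The other pairing, C1 to O8 and C4 to C6, is absent from the drawing.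

The drawing stops there. Conventions for these notes: barriers are counted from the complex of the two partners; unless something else is named they are given in electronic energy, in the gas phase, at B3LYP-D3(BJ)/def2-SVP. And for the bonds, the bond orders are of Wiberg's kind, in the IAO basis.

Now along the path, in the calculation. The pairs to watch are C1-C6 and C4-O8: at 24% of the stretch of the path in which the bonds change the electronic energy at B3LYP-D3(BJ)/def2-SVP in the gas phase is 5.2 kcal/mol above the complex of the two partners, with C1-C6 at 2.36 Å (bond order 0.19), C4-O8 at 2.55 Å (0.07).

Where does the transition state lie? The transition state comes at 41% of the stretch of the path in which the bonds change. How high does that saddle point stand? The calculation finds a barrier in electronic energy above the complex of the two partners at B3LYP-D3(BJ)/def2-SVP in the gas phase that comes to 7.4 kcal/mol. Beside it stands a barrier in electronic energy above the complex of the two partners at ωB97M-V/def2-TZVP//B3LYP-D3(BJ)/def2-SVP in the gas phase that comes to 7.3 kcal/mol. How far have the two forming bonds come at that saddle point? The two forming bonds have made 29% of their change in bond order at the transition state, on average: by that measure (under 40% early, over 60% late) it is early; where it lies on the way, in per cent of the stretch, is another measure. The path has a single stage.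

Then look again at C1-C6 and C4-O8: at 50% of the stretch of the path in which the bonds change the electronic energy at B3LYP-D3(BJ)/def2-SVP in the gas phase is 6.3 kcal/mol above the complex of the two partners, with C1-C6 at 1.98 Å (bond order 0.52), C4-O8 at 2.30 Å (0.27). The point at 50% of that stretch is not the path's end: its energy stands 54.7 kcal/mol above the minimum at the product end of the path. The whole step comes to a -48.4 kcal/mol reaction energy in electronic energy between the minima at the two ends of the path at B3LYP-D3(BJ)/def2-SVP in the gas phase. On the same geometries the more reliable ωB97M-V/def2-TZVP gives this step a reaction energy of -55.9 kcal/mol.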